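`C/[CH:2]=[S+:4]/[O-:3].[CH2:9]=[CH2:1]`

On seeing the two structures, the forecaster thought of a cycloaddition in a single step, with the three atoms C2, S4 and O3 as the dipole and a carbon-carbon double bond as its second component. Of the two molecules, partner A is `C/[CH:2]=[S+:4]/[O-:3]`, which bears C2, O3 and S4, and partner B is `[CH2:9]=[CH2:1]`, which bears C1 and C9. As drawn, the product is a ring of five atoms: C2, S4, O3, C1 and C9. Two bonds form, C2-C9 and O3-C1. In partner A a methyl group stands on C2, S4 bears the formal positive charge and O3 the formal negative one. Partner B has no substituent at either end.

The forecaster reasoned that the lone pairs of O3 would engage the double bond of partner B most readily, and that O3-C1 should therefore be the shorter new bond at the transition state. It reasoned that C2-C9 would stay longer because it would join two larger atoms beside the methyl group. The barrier should resemble that of comparable three-atom dipoles adding to a plain double bond. The forecaster reasoned that partner A would deform easily, but that the dipole would still have to bend and that the two carbons of partner B would have to pyramidalize. The step should be strongly exothermic, and that should place the transition state toward the reactant side. The forecaster concluded that intermediate distances for the new bonds would nonetheless make the transition state central.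

The discussion that follows is confined to this one step. Geometry comes next, then bond orders and charges, and the energies stand at the end.

The optimised saddle point has a C2-C9 distance of 2.20 Å at the transition state. The forecast of 2.30 Å for C2-C9 is 0.10 Å longer than the calculated value and counts as a hit. For the oxygen side of the ring, the same structure has an O3-C1 distance of 2.19 Å. The forecast of 2.05 Å for O3-C1 is 0.14 Å shorter than the calculated value and counts as a hit. As a point of reference, the path ends with a C2-C9 distance of 1.54 Å at the product end of the path and an O3-C1 distance of 1.42 Å.

Distances alone leave open how much bonding is present at the saddle point. By bond order is meant the Wiberg bond order in the IAO basis, by charge the IAO charge, at B3LYP-D3(BJ)/def2-SVP. Three bonds already present in the partners stand at a bond order of 1.31 for C2-S4 at the transition state, a bond order of 1.57 for C9-C1 and a bond order of 1.15 for S4-O3. The two new contacts show a bond order of 0.39 for C2-C9 and a bond order of 0.32 for O3-C1. C2-C9 has covered 39% of the way to its product bond order, and O3-C1 has covered 32% of the way to its product bond order. The two forming bonds have made 36% of their change in bond order on average. On the position of the saddle point along the path, the blind forecast that the transition state would be central does not hold: this is an early transition state.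

The charges can be read in the same way, each atom beside its own value in the reactant. On partner A the oxygen goes from O3 with a charge of -0.78 e at the reactant end of the path to O3 with a charge of -0.70 e at the transition state. At the carbon end of that partner the comparison sets C2 with a charge of -0.36 e at the reactant end of the path beside C2 with a charge of -0.26 e at the transition state. Partner B shows C9 with a charge of -0.28 e at the reactant end of the path and C9 with a charge of -0.31 e at the transition state. Its other carbon shows C1 with a charge of -0.28 e at the reactant end of the path and C1 with a charge of -0.20 e at the transition state. Between the two molecules, partner A has taken up 0.07 e of charge at the transition state, and partner B has given up 0.07 e of charge at the transition state.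

The energies remain, and their convention has to be fixed beforehand: barriers are counted from the complex of the two partners; unless something else is named they are given in electronic energy, in the gas phase, at ωB97M-V/def2-TZVP//B3LYP-D3(BJ)/def2-SVP. The path has a single stage. Across that path the calculation arrives at a reaction energy in electronic energy between the minima at the two ends of the path at ωB97M-V/def2-TZVP//B3LYP-D3(BJ)/def2-SVP in the gas phase that comes to -32.9 kcal/mol. The cost of reaching the saddle point can be split between the partners. The electronic distortion energy of partner A at B3LYP-D3(BJ)/def2-SVP in the gas phase, 13.5 kcal/mol, is larger than that of partner B, 5.7 kcal/mol. Against these costs stands an electronic interaction energy of -9.2 kcal/mol between the two distorted partners at the transition state at B3LYP-D3(BJ)/def2-SVP in the gas phase. The 13.5 kcal/mol of electronic energy to distort partner A, the 5.7 kcal/mol of electronic energy to distort partner B and the electronic interaction energy of -9.2 kcal/mol between them add up to the barrier of 10.0 kcal/mol in electronic energy above the separated molecules at B3LYP-D3(BJ)/def2-SVP in the gas phase. The climb from the complex comes out as a barrier of 22.9 kcal/mol in electronic energy above the complex of the two partners at ωB97M-V/def2-TZVP//B3LYP-D3(BJ)/def2-SVP in the gas phase. The blind forecast of 18.0 kcal/mol for the barrier in electronic energy above the complex of the two partners at ωB97M-V/def2-TZVP//B3LYP-D3(BJ)/def2-SVP in the gas phase lies 4.9 kcal/mol under the calculated value.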